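`FC(F)(F)[C:7]#[N+:2][O-:5].C[C:8]1=[CH:6]CCCC1=O`

Five atoms make up the ring in which the bonds change: C7, N2 and O5 from one molecule, C8 and C6 from the other. For my later self, the whole change with labels: `FC(F)(F)[C:7]#[N+:2][O-:5].C[C:8]1=[CH:6]CCCC1=O>>C[C@@:8]12C(=O)CCC[C@@H:6]1[C:7](C(F)(F)F)=[N:2][O:5]2`.

Molecule one is `[O-:5][N+:2]#[C:7]C(F)(F)F`, a nitrile oxide. C7 is drawn triply bonded to N2, N2 carries the formal plus charge, O5 carries the formal minus charge, and the other neighbour of C7 is a trifluoromethyl group. Molecule two is `C[C:8]1=[CH:6]CCCC1=O`, a cyclohexenone. Its ring is six-membered: one carbonyl carbon, three methylene carbons and two alkene carbons. On the alkene, C8 carries a methyl group and is bonded to the carbonyl carbon; C6 carries one hydrogen and is bonded to a methylene carbon.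

Now the change itself. C7-C6 forms and O5-C8 forms, so the carbon end of the nitrile oxide goes to the hydrogen-bearing alkene carbon and its oxygen end goes to the methyl-bearing one. C7-N2 drops to a double bond, and C6-C8 drops to a single bond. N2 and O5 stay joined, drawn with a single bond on both sides, and the formal charges are gone.

The product is `C[C@:8]12[O:5][N:2]=[C:7](C(F)(F)F)[C@H:6]1CCCC2=O`, a bicycle: the ring of five is closed and shares C6-C8 with the old carbocycle. Where everything ends up: the trifluoromethyl group stays on C7, now a ring carbon double-bonded to N2. The methyl group stays on C8, whose other neighbours are now O5, C6 and the carbonyl carbon. C6 keeps its hydrogen and its methylene neighbour and has C7 as a new partner. The carbonyl group stays intact, right beside C8.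

For this reaction's class there is a card, counted over 51 reactions that we computed ourselves; as drawn, each is a 1,3-dipolar cycloaddition of a nitrile oxide to an alkene, and each has a path that joins its two ends; all of them pair a nitrile oxide with a cyclic enone, and vary in the group on the nitrile oxide's carbon and in the group on the double-bond carbon beside the carbonyl carbon of the cyclohexenone. A barrier counts from the separated molecules; all energies are electronic, at ωB97M-V/def2-TZVP//B3LYP-D3(BJ)/def2-SVP in the gas phase. On the card the middle eight tenths of the barriers run from 8.6 kcal/mol to 14.5 kcal/mol, around a median of 12.2 kcal/mol. Tried on its own members, each left out in turn, the median of the others misses the calculated barrier by 2.0 kcal/mol on the mean; 57% of these estimates lie within two kcal/mol. This reaction's own estimate, made without it, is 12.2 kcal/mol. Computed for this reaction itself, the barrier is 10.7 kcal/mol. That lies inside the span of the card's middle eight tenths. The estimate is 1.5 kcal/mol too high; this miss is about as large as the card's mean error, 2.0 kcal/mol. At the saddle point, C7-C6 measures 2.12 Å to 2.28 Å in eight of ten of the card's reactions, 2.21 Å by the card's estimate and 2.17 Å in the calculation; O5-C8 measures 2.20 Å to 2.56 Å in eight of ten of the card's reactions, 2.31 Å by the card's estimate and 2.56 Å in the calculation. The saddle point is early, judged by how far the bond changes have come.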